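In `C[C:5]#[CH:2].N#CC[S:3][OH:1]>>C[C:5](=[CH2:2])[S@:3](CC#N)=[O:1]`, C2-H1 and C5-S3 form and O1-H1 breaks: H1 passes from O1 to C2 in the same step in which S3 attaches to C5. The two partners are propyne and a sulfenic acid. In propyne a triple bond joins C2 and C5; C2 is the terminal carbon, with one hydrogen of its own, and C5 carries the methyl group. In the sulfenic acid S3 is bonded to O1, which bears H1, and to a methylene carbon, and that methylene carbon carries the cyano group. In the product, a sulfoxide, C2 and C5 are joined by a double bond: C2 is a methylene end that now bears the former H1, C5 now bears S3, and O1, with no hydrogen on it, is doubly bonded to S3.

38 reactions that we have computed ourselves make up a card (the numbers of one class's reactions, counted together) of this reaction's class: each is, as drawn, a syn addition of a sulfenic acid to an alkyne over five centres, giving the vinyl sulfoxide; these reactions all pair ethyne or a terminal alkyne with methanesulfenic acid or another sulfenic acid; in all they have 5 to 9 non-hydrogen atoms. From member to member of the card the group on the triple bond and the group on the sulfur of a sulfenic acid change. The setting: electronic energy, ωB97M-V/def2-TZVP//B3LYP-D3(BJ)/def2-SVP, the gas phase; a barrier is measured from the separated molecules. On the card the middle eight tenths of the barriers run from 8.6 kcal/mol to 15.7 kcal/mol, around a median of 13.2 kcal/mol. The card checks itself: one member is left out and estimated by the median of the rest, and so each in turn; the mean miss is 1.9 kcal/mol, and for 61% of the members the estimate comes within two kcal/mol. The estimate for this reaction is 13.1 kcal/mol: the median of the members beside it. The barrier that the calculation finds for this reaction is 16.2 kcal/mol. The range of eight in ten of the card's barriers has this one over its upper end. By 3.1 kcal/mol the estimate is too low: a miss larger than the card's mean error, 1.9 kcal/mol. At the saddle point, for C2-H1 eight of ten of the card's reactions have 1.43 Å to 1.59 Å, the card estimates 1.46 Å, and the calculation gives 1.37 Å; for C5-S3 eight of ten of the card's reactions have 2.32 Å to 2.42 Å, the card estimates 2.38 Å, and the calculation gives 2.48 Å; for O1-H1 eight of ten of the card's reactions have 1.08 Å to 1.17 Å, the card estimates 1.15 Å, and the calculation gives 1.22 Å.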